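In `C[O:4][C:7](=O)[O:3][C:6]#N>>C[O:4][C:6]#N.O=[C:7]=[O:3]` the bond O4-C6 has to be made, and the bonds O3-C6 and C7-O4 have to be broken. The steps of its class are taken from two public data sets and computed anew: those in which the same pattern of bonds between the same elements forms, breaks and changes in order.

The starting molecule is a small open chain with no ring in it. At one end a methyl group stands on O4. O4 is joined to C7, the carbonyl carbon, which also carries a doubly bonded oxygen that bears no label. C7 is joined to O3 as well, and O3 is joined to C6. C6 is the carbon of a cyano group: it has a triple bond to nitrogen and a single bond to O3, and nothing else. The molecule is therefore a carbonate with a methyl group on one of its singly bonded oxygens and a cyano group on the other.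

Four atoms do the reacting: O4, C7, O3 and C6. Each of the two oxygens starts with two single bonds, and C7 starts with three bonds to oxygen. As drawn, one molecule gives two, and no other molecule takes part. O4 keeps its methyl group, C6 keeps its triple bond to nitrogen, and C7 keeps its doubly bonded oxygen. At the saddle point the reacting atoms form a ring of four atoms, in the order O4, C6, O3, C7. C7-O3 rises to a double bond.

The products are methyl cyanate and carbon dioxide. The new O4-C6 bond puts the methoxy oxygen on the cyano carbon, and C7 now bears two double bonds to oxygen.

Geometries from B3LYP-D3(BJ)/def2-SVP; on them electronic energies in the gas phase, barriers from the minimum at the reactant end of the path. This step's barrier reads 57.4 kcal/mol at B3LYP/def2-SVP and 56.6 kcal/mol at B3LYP-D3(BJ)/def2-SVP, a move by -0.8 kcal/mol. Its class, 112 steps computed alike, has a median of -0.7 kcal/mol for that change, with eight of ten from -1.5 kcal/mol to -0.1 kcal/mol: this step lies inside that span. For a next step of this class computed alike: add the class's median to the barrier at B3LYP/def2-SVP and allow for 0.8 kcal/mol: in eight of ten or more of these steps the sum lay that near the barrier at B3LYP-D3(BJ)/def2-SVP. For this step the sum is 56.7 kcal/mol and the barrier at B3LYP-D3(BJ)/def2-SVP 56.6 kcal/mol: 0.1 kcal/mol apart, within the allowance; with nothing added the two barriers lie 0.8 kcal/mol apart; this step is one of the 112 steps counted.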